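I start with what the forecaster had. It could see the structures, the bonds that change, the level and the medium. It could see no number of the calculation. So I take the drawing as it did: `COC(=O)C[NH2+:3][BH3-:7].c1coc([CH:4]=[O:1])n1>>COC(=O)C[NH:3][BH2:7].c1coc([CH2:4][OH:1])n1`. The step drawn here, read from left to right, is a transfer of two hydrogens from an amine borane to a carbonyl group. Partner A is `[BH3-:7][NH2+:3]CC(=O)OC`, which bears H7, N3, B7 and H3, and partner B is `[O:1]=[CH:4]c1ncco1`, which bears O1 and C4.

I read the drawing atom by atom. N3 carries H3 and is bonded to B7. B7 carries H7. N3 bears a formal plus charge and B7 a formal minus charge. An ester group sits on the carbon next to N3. Partner B has a five-membered ring with one oxygen and one nitrogen in it. C4 hangs on that ring and is double-bonded to O1. H3 must leave N3 and end on O1. H7 must leave B7 and end on C4. So two bonds form, H3-O1 and H7-C4. Two bonds break, H3-N3 and B7-H7.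

What height of barrier did the structures suggest to the forecaster? It reasoned that the ester group would make H3 easier to release. It expected the same group to slow the hydride part. The forecaster thought the ring would make C4 more electrophilic and would help the hydride arrive. It judged that O1 would be a reasonable proton acceptor once negative charge reached it. The forecaster concluded that these effects would roughly cancel. It expected a barrier at neither extreme.

What shape did it picture for the saddle point? The forecaster reasoned that charge arriving on O1 would draw the proton across. It expected H3-N3 to be only modestly stretched. It expected H3-O1 to be still long. The forecaster pictured the hydride largely in flight and the proton just beginning to move. It concluded that the transition state should sit near the middle of the path.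

Those are the commitments. Now I turn to the calculation. The level is B3LYP-D3(BJ)/def2-TZVP//B3LYP-D3(BJ)/def2-SVP in the gas phase, the energies are given in electronic energy and a barrier is counted from the complex of the two partners, unless something else is named. I take the form of the path next. The path runs in one stage. The saddle point carries a single imaginary frequency of 782i cm-1.

How high is the climb? Level after level on the same structures (the saddle point and the minima on both sides, from B3LYP-D3(BJ)/def2-SVP), the barrier in electronic energy above the complex of the two partners in the gas phase reads 10.0 kcal/mol at B3LYP-D3(BJ)/def2-SVP, 10.9 kcal/mol at M06-2X/def2-TZVP, 6.7 kcal/mol at PBE0-D3(BJ)/def2-SVP, 13.0 kcal/mol at ωB97M-V/def2-TZVP and 11.6 kcal/mol at B3LYP-D3(BJ)/def2-TZVP. The blind forecast of 17.0 kcal/mol for the barrier in electronic energy above the complex of the two partners at B3LYP-D3(BJ)/def2-TZVP//B3LYP-D3(BJ)/def2-SVP in the gas phase came out 5.4 kcal/mol too high. I note the overall energy too. The step has a reaction energy that comes to -18.1 kcal/mol in electronic energy between the minima at the two ends of the path at B3LYP-D3(BJ)/def2-TZVP//B3LYP-D3(BJ)/def2-SVP in the gas phase.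

Now the geometry, one hydrogen at a time. I take H3 and its old partner. The path opens with an H3-N3 distance of 1.03 Å at the reactant end of the path. Next comes an H3-N3 distance of 1.14 Å at the transition state. The forecast of 1.12 Å for H3-N3 came out 0.02 Å too short, which counts as a hit.

I stay with H3 and look at its new partner. The path closes with an H3-O1 distance of 0.97 Å at the product end of the path. The saddle structure has an H3-O1 distance of 1.37 Å at the transition state. The forecast of 1.50 Å for H3-O1 came out 0.13 Å too long.

H7 is the other traveller. Its bond to boron opens the path with a B7-H7 distance of 1.23 Å at the reactant end of the path. The saddle structure has a B7-H7 distance of 1.39 Å at the transition state. Its partner on the far side shows an H7-C4 distance of 1.39 Å.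

Lengths alone leave me short, so I need bond orders and charges. Charges are IAO charges and bond orders are Wiberg bond orders in the IAO basis, at B3LYP-D3(BJ)/def2-SVP. The bond order of H3-N3 at the transition state, 0.59, is larger than that of B7-H7, 0.48. The bond order of H7-C4 at the transition state, 0.43, is larger than that of H3-O1, 0.29. The two heavy-atom bonds show a C4-O1 bond order of 1.37 at the transition state and a B7-N3 bond order of 0.92.

Now the charge between the partners. Partner A has given up 0.30 e of charge at the transition state, and partner B has taken up 0.30 e of charge at the transition state.

One question remains: where on the path does the saddle point stand? I go bond by bond. H3-N3 has covered 31% of the way to its product bond order at the transition state, and H3-O1 has covered 32% of the way to its product bond order. B7-H7 has covered 50% of the way to its product bond order, and H7-C4 has covered 47% of the way to its product bond order. On average the four forming and breaking bonds stand at 40% of their change in bond order. The structure has a synchronicity of 0.86 at the transition state. The blind forecast that the transition state would be central does not hold: the saddle point is early.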